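How far along its path does the saddle point of this step lie, and does that go with the other steps of its class?

Let us start from the drawing and take the atoms one by one. The reaction as drawn is `C[N:9]1[C:8](=[O:2])[C:10](=[O:5])[CH:6]=[C:1]1c1cccc(C#N)c1>>C/[N:9]=[C:1](\c1cccc(C#N)c1)[CH:6]=[C:10]=[O:5].[C-:8]#[O+:2]`. The reactant is drawn as a five-membered ring with two neighbouring carbonyl groups. N9 carries a methyl group and stands between C8 and C1. C8 carries O2 as a carbonyl oxygen, and its two ring neighbours are N9 and C10. C10 carries O5 as the second carbonyl oxygen and sits between C8 and C6. C6 bears one hydrogen and is joined to C1 by the ring's carbon-carbon double bond. C1 bears a phenyl ring and closes the five-membered ring back to N9. That phenyl ring has a cyano group meta to its bond to C1, so the cyano group stands on no reacting atom.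

As drawn, from left to right, this step is a loss of carbon monoxide from a pyrrole-2,3-dione to an imidoylketene.

Now follow the bonds from left to right. Two bonds break, N9-C8 and C8-C10, and both are bonds of C8. That takes C8 out of the ring with O2 still attached, and these two atoms leave as carbon monoxide, drawn with formal charges, minus on C8 and plus on O2. C8-O2 is drawn as a double bond in the reactant and as a triple bond in the product. No new bond forms between atoms that were apart in the reactant. The rest is a change of bond orders along the chain that remains. N9-C1 rises to a double bond, so N9 ends as an imine nitrogen, still carrying its methyl group. C6-C1 drops to a single bond. C10-C6 rises to a double bond, so C10 ends with double bonds to both C6 and O5, which makes it the ketene carbon. The ring has become an open chain running from N9 through C1 and C6 to C10, with the phenyl ring still on C1 and the hydrogen still on C6.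

Energies are electronic, at B3LYP-D3(BJ)/def2-SVP in the gas phase, counted from the minimum at the reactant end of the path; how far a bond has come means the share made of its change in Wiberg bond order between the path's two ends. 44.5 kcal/mol is the barrier, +36.8 kcal/mol the reaction energy. At the saddle point N9-C8 measures 2.09 Å (bond order 0.32) and C8-C10 measures 2.27 Å (bond order 0.24). There the two breaking bonds have come 73% of their way on the mean; in its class, 49 steps computed alike, the median is 75% and eight of ten lie between 71% and 78%: this step lies inside that span. Of these steps the half with a reaction energy of +39.7 kcal/mol or under has its saddle points at a median of 73%, the other half at 75%: in this class the bonds have come less far at the saddle points of the less uphill steps; this step is of the less uphill half. Beside two other classes computed alike, from the most downhill on, each with its median reaction energy and the median of how far the bonds have come at its saddle points: 205 steps of the kind a 1,3-dipolar cycloaddition of a nitrile sulfide to an alkyne: -75.4 kcal/mol, 18%; 165 steps of the kind a hetero-Diels-Alder reaction of a heterodiene with an alkene: -29.0 kcal/mol, 35%; this step's own class, 49 steps: +39.7 kcal/mol, 75%. A next step of this step's class has 4 points to allow for around the class's median: eight of ten or more of its steps keep within that; less far the less uphill that next step is. On the same geometries the more reliable ωB97M-V/def2-TZVP gives this step a reaction energy of +27.8 kcal/mol. At ωB97M-V/def2-TZVP the median reaction energy for this step's class would be about +31 kcal/mol in place of +39.7 kcal/mol. At ωB97M-V/def2-TZVP the median reaction energy for the 1,3-dipolar cycloaddition of a nitrile sulfide to an alkyne would be about -83 kcal/mol in place of -75.4 kcal/mol.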